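How far along its path does the saddle point of this step lie, and where does that stand among the other steps of its class?

Let us begin at the reactant end of the path, where every bond is still as drawn and none has started to change, and keep the whole step in view: `CC(=O)[CH2:1][C@H:6](c1ccccc1)[O:3][CH:9]=[O:2]>>CC(=O)/[CH:1]=[CH:6]/c1ccccc1.[O:3]=[CH:9][OH:2]`.

As drawn, from left to right, this step is an ester pyrolysis (syn elimination of an acid from a carboxylic or carbonic ester).

The reactant, `CC(=O)[CH2:1][C@@H:6]([O:3][CH:9]=[O:2])c1ccccc1`, is a formate ester that also holds a ketone. Start at the ester end. O3 is bonded to C6 on one side and to the formyl carbon C9 on the other. C9 carries one hydrogen and the carbonyl oxygen O2. Now go along the carbon chain. C6 bears the phenyl ring, O3, a hydrogen and C1. C1 is a methylene carbon with two hydrogens, H1 among them. It stands between C6 and the acetyl group, whose carbonyl carbon is bonded directly to C1. The oxygen O3 and the hydrogen H1 therefore sit on neighbouring carbons, and the carbonyl oxygen O2 belongs to the same ester group as O3.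

Now follow the atoms to the product end. Two bonds break: H1-C1 and C6-O3. One bond forms: H1-O2, which places the hydrogen from C1 on the formyl oxygen. Three further bonds change their order. C1-C6 rises to a double bond, drawn trans in `CC(=O)/[CH:1]=[CH:6]/c1ccccc1`, an unsaturated ketone with the acetyl group on C1 and the phenyl ring on C6. O3-C9 rises to a double bond, and C9-O2 drops to a single bond. In this way O3 becomes the carbonyl oxygen of formic acid, `[O:3]=[CH:9][OH:2]`, and O2 becomes its hydroxyl oxygen, carrying the former H1. The hydrogen on C9 stays where it is, and the phenyl ring and the acetyl group take part in none of the changing bonds.

At the saddle point the reacting atoms H1, C1, C6, O3, C9 and O2 form a ring of six atoms. The question now is how far the forming and breaking bonds have come at that point.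

Energies are electronic, at B3LYP-D3(BJ)/def2-SVP in the gas phase, counted from the minimum at the reactant end of the path; how far a bond has come means the share made of its change in Wiberg bond order between the path's two ends. 33.6 kcal/mol up to the saddle point, -6.1 kcal/mol from end to end of the path. The saddle point in numbers: H1-O2 1.30 Å (bond order 0.37), H1-C1 1.32 Å (bond order 0.46) and C6-O3 2.01 Å (bond order 0.36). At the saddle point the three forming and breaking bonds have come 54% of their way on the mean; its class, 208 steps computed alike, has a median of 53%, with eight of ten from 50% to 55%: this step lies at the upper edge of that span, within a point of its end. Up to a reaction energy of +8.8 kcal/mol, their median, these steps make up the less uphill half, with saddle points at a median of 52%; the other half at 53%: within a point of each other: in this class the two halves do not part; this step is of the less uphill half. Three classes computed alike, in the order of their median reaction energies, each with that median and with the median of how far the bonds have come at its saddle points: a Diels-Alder reaction with an alkyne as the dienophile, 78 steps: -54.9 kcal/mol, 29%; a [3,3]-sigmatropic rearrangement of an allylic imidate to an amide (the Overman type), 97 steps: -19.2 kcal/mol, 45%; this step's class, 208 steps: +8.8 kcal/mol, 53%. Within 3 points of the median of this step's class: there lie eight of ten or more of its steps, and so much a next step of the class has to allow for.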